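`[Pd+:3]<-1<-2(<-[CH2:6]=[CH2:2]2)([c:4]2cc3c(c(-n4cc(nn4)-c4ccc(C)cc4)ccn3)cc2)<-[P:1](CC[P:5]1(C)C)(C)C`

Both sides of this step keep the same palladium, the same chelate of P1 and P5 with its ethane bridge, and the same quinoline, which carries a triazole ring, which in turn carries a methylphenyl group. What changes is the link between the ethylene and the quinoline. Here is the whole step, from an aryl palladium ethylene complex to its inserted product: `[Pd+:3]<-1<-2(<-[CH2:6]=[CH2:2]2)([c:4]2cc3c(c(-n4cc(nn4)-c4ccc(C)cc4)ccn3)cc2)<-[P:1](CC[P:5]1(C)C)(C)C>>[Pd+:3]<-12<-3(<-[cH]4c5c(cc[c:4]14[CH2:2][CH2:6]2)c(-n1cc(-c2ccc(cc2)C)nn1)ccn5)<-[P:5](C)(CC[P:1]3(C)C)C`. Energies and structures were computed with the neural network potential OrbMol v2. Arrows mark ligand atoms that lend electrons to the metal, and neighbouring carbons with arrows are held side-on as one unit. Read the start this way: Pd3 carries the quinoline through C4, the ethylene through C6 and C2, and the phosphorus atoms P1 and P5. In the starting complex Pd3 holds bis(dimethylphosphino)ethane. The whole carries one positive charge overall, and the counterion was left out. In the quinoline, C4 sits on the benzene ring, and the triazole hangs from the pyridine ring by one of its nitrogen atoms.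

The step is an insertion of an alkene into a bond between cationic palladium and an aryl carbon. As drawn, C4-C2 forms, Pd3-C2 breaks, C6-C2 drops from a double to a single bond and Pd3-C4 loosens. This is a single step of the cycle, from a complex treated as formed. At the end Pd3, C4, C2 and C6 make a ring, with C6 as an alkyl carbon on the metal. At the end the ring that moved is held side-on by Pd3, through C4 and a neighbouring carbon, drawn as two arrows. On Pd3, C4 lies opposite P5 at the start and C6 opposite P1 at the end, and no rearranged form was calculated. The alkene starts in the plane of the other ligands, so no turn from an upright form is in the barrier.

The forecaster had the structures, the type of step, the method and a remark on the start, and no number. The forecaster began with the metal: a square-planar cationic palladium under a compact, electron-rich chelate of methyl-bearing phosphines, with too little crowding to help push the migration along. It took the alkene as ready for a four-centre transition state, and thought the aryl ring needed only an easy turn across the plane, bringing its pi system to bear on C2. Strong donation from the phosphines, it reasoned, made the metal less hungry for electrons and fed more back into the alkene, which pushed the barrier up a little against aryl phosphine relatives, while the positive charge still activated the ethylene. The far-off quinoline nitrogen and the triazole were taken to pull mildly on the aryl, with little effect on the step, and the forecaster settled on a moderate barrier. For the end it counted a new carbon-carbon sigma bond, an alkyl at C6 and a vacant site refilled by the side-on hold of the ring, which recovered much of the lost coordination and made the step clearly downhill. At the saddle point it pictured a somewhat early four-centre geometry, with the aryl carbon still bridged to the metal and only a little stretch in its bond to Pd3.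

Now the calculation, beginning with the bond being made. C4-C2 runs from 2.70 Å in the first minimum to 2.03 Å at the saddle point and to 1.52 Å in the second minimum. For C4-C2 in the transition structure the guess, 2.03 Å, equals what was computed. Pd3-C4 moves from 2.06 Å in the first minimum to 2.14 Å at the transition state. For Pd3-C4 in the transition state the guess, 2.14 Å, equals what was computed. The ethylene carbons come next. Pd3-C2 goes from 2.32 Å through 2.29 Å at the saddle point to 2.73 Å. At the saddle point Pd3-C6 is 2.11 Å, in the second minimum 2.07 Å. At the transition state C6-C2 comes to 1.43 Å; it is 1.36 Å in the first minimum and 1.53 Å in the second minimum. The chelate comes last among the distances. Pd3-P5 runs from 2.35 Å in the first minimum to 2.28 Å in the transition structure and to 2.23 Å in the second minimum. Pd3-P1 passes from 2.26 Å in the first minimum to 2.31 Å at the saddle point and to 2.38 Å in the second minimum. One angle completes the picture. The angle C4-Pd3-C6 is 109° in the first minimum and 92° in the transition state.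

OrbMol v2 approximates ωB97M-V/def2-TZVPD, and a small network taught at that level on similar steps corrected the electronic energies. Here are the energies for the step. Values are gas-phase electronic energy, counted from the starting form. The path passes over a saddle point 9.6 kcal/mol above the start. The path was followed from a single initial conformer. The guess for the barrier, 15.0 kcal/mol, turned out 5.4 kcal/mol too high. Counted from the start, the final form is 21.9 kcal/mol lower. The second minimum faces a barrier of 31.5 kcal/mol for the way back. On end minus start the forecaster named -14.0 kcal/mol, which is 7.9 kcal/mol too high.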